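`CC(C)/[CH:5]=[S+:8]/[O-:1].C1CC1[CH:6]=[CH2:2]>>CC(C)[C@H:5]1[S:8][O:1][C@H:6](C2CC2)[CH2:2]1`

`CC(C)/[CH:5]=[S+:8]/[O-:1].CC(C)O[CH:6]=[CH2:2]>>CC(C)O[C@H:6]1[O:1][S:8][C@H:5](C(C)C)[CH2:2]1`

The two reactions shown share their class: either one, taken from left to right as drawn, is a 1,3-dipolar cycloaddition of a sulfine (a thiocarbonyl oxide) to an alkene.

Same in the cyclopropyl member and the isopropoxy member: the left-hand side holds two molecules. One is the sulfine, with C5 double-bonded to S8, S8 bonded to O1, a positive formal charge on S8, a negative formal charge on O1 and an isopropyl group on C5. The other is an alkene, with its methylene end C2 double-bonded to C6. The right-hand side is one molecule, built on a ring of five atoms that runs C5, S8, O1, C6, C2 and back to C5.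

Bond ledger for both members: C5-C2 is a new bond, and O1-C6 is a new bond. C5-S8 drops to a single bond, and C2-C6 drops to a single bond. The formal charges on S8 and O1 are gone on the right-hand side.

The one change is the group on C6. The cyclopropyl member has a ring of three carbons there, bonded to C6 through one of them. The isopropoxy member has an isopropoxy group there, bonded to C6 through its oxygen. Either way, the group stands directly on an atom whose bonds change. On the left-hand side that atom is the substituted alkene carbon; on the right-hand side it is the ring carbon bonded to O1 and C2.

The level B3LYP-D3(BJ)/def2-SVP and the gas phase are common to the four reaction energies; which member has the lower, that is the more negative, reaction energy is said only for differences above 1.0 kcal/mol; one definition serves both members: right-hand side less left-hand side, taken between the separate, relaxed molecules of the two sides; neither kind of energy has structures of its own: structures and harmonic frequencies are those of B3LYP-D3(BJ)/def2-SVP; in the free energies the temperature is 298.15 K and each molecule is an ideal gas at 1 atm; both reactions join two molecules into one; the entropy lost with the free motion of two molecules enters only the free energy, with a plus sign.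

In electronic energy the cyclopropyl member shows a reaction energy of -45.3 kcal/mol, the isopropoxy member one of -50.4 kcal/mol, so that the isopropoxy member lies 5.1 kcal/mol lower.

Taken in free energy, the reaction energy is -26.6 kcal/mol in the cyclopropyl member's case and -32.8 kcal/mol in the isopropoxy member's; the two differ by 6.2 kcal/mol, with the isopropoxy member the lower.

On paper, the isopropoxy member's reaction forwards and the cyclopropyl member's backwards add up to an exchange, whose energy is the isopropoxy member's reaction energy less the cyclopropyl member's.

As the kind of energy changes, the cyclopropyl member's reaction energy shifts by +18.7 kcal/mol, the isopropoxy member's by +17.6 kcal/mol; the difference reads -5.1 kcal/mol in electronic energy and -6.2 kcal/mol in free energy and so changes by 1.1 kcal/mol.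

For this class the count runs over 480 pairs, which draw on 376 reactions: signs aside, the median is 18.6 kcal/mol for a reaction energy's shift and 0.5 kcal/mol for a difference's change, and 1.0 kcal/mol bounds the change in eight pairs out of ten; ranking is possible in electronic energy for 374 pairs: in free energy the ranking comes out the same in 337, opposite in none, too close to call in 37; that count includes this pair.

In the case of one more pair from this class, carry the difference in electronic energy over unchanged; eight times out of ten the difference in free energy lies within 1.0 kcal/mol of that; the lower member stays the lower in 337 of 374 pairs that can be ranked; one reaction energy alone shifts by 18.6 kcal/mol in the median, at least double the 0.5 kcal/mol of a difference; the counts compare one setting with the other and give no verdict on the harmonic treatment.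

This pair's own difference changes by 1.1 kcal/mol between the two settings, outside the rule's 1.0 kcal/mol; in electronic energy as in free energy, the lower reaction energy belongs to the isopropoxy member.

How often such an estimate holds was counted on some computed cases of the class; for further cases it may hold less often.

The def2-SVP basis is too small for the bonds of oxidised sulfur. On the same geometries the more reliable ωB97M-V/def2-TZVP gives electronic reaction energies of -36.9 kcal/mol for the cyclopropyl member and -41.4 kcal/mol for the isopropoxy member.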